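The forecaster's first glance went to this pair of structures: `CC/[N:2]=[C:5](\C)[O:1][C:6](=O)c1ccc(C#N)cc1>>CC[N:2]([C:5](C)=[O:1])[C:6](=O)c1ccc(C#N)cc1`. As drawn, from left to right, this step is a Mumm rearrangement.

Read the left side with me. C6 is a carbonyl carbon on a benzene ring that bears a cyano group, and it is bonded to O1. O1 is bonded to C5, which carries a methyl group and a double bond to N2, and N2 carries an ethyl group. Now the right side. N2 is bonded to C5, to C6 and to the ethyl group, and C5 has its double bond to O1. You can read the changes straight off the drawing: N2-C6 forms, O1-C6 breaks, C5-O1 rises to a double bond, and C5-N2 drops to a single bond.

What would a person think with nothing but these drawings in hand? The forecaster pictured one concerted event, with the lone pair on N2 attacking C6 while O1-C6 stretched. The forecaster pictured a transition state with N2, C5, O1 and C6 all bonded in a ring.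

How high should the barrier be? The forecaster reasoned that such a cyclic arrangement would carry a real energy cost. It expected the cyano group to make C6 a better target for N2 and to take something off the barrier. It judged that the small ethyl group would leave N2 reasonably able to attack.

And the geometry? The forecaster reasoned that the ring would keep C6 from sitting close to N2 and O1 at once. It expected both partial bonds to be fairly long. It expected the product to be much the more stable end of the step, and it reasoned that this pull would leave N2-C6 somewhat longer than O1-C6. The forecaster concluded that the constrained ring would keep the transition state central.

Now you leave the drawings and open the calculation. Before any energy, fix the terms: unless something else is named, an energy here is an enthalpy at ωB97X-D/def2-TZVP on geometries from B3LYP-D3(BJ)/def2-SVP in the gas phase and a barrier is counted from the minimum at the reactant end of the path. How high is the climb? The calculation arrives at a 16.5 kcal/mol barrier in enthalpy above the minimum at the reactant end of the path at ωB97X-D/def2-TZVP//B3LYP-D3(BJ)/def2-SVP in the gas phase. The blind forecast of 27.0 kcal/mol for the barrier in enthalpy above the minimum at the reactant end of the path at ωB97X-D/def2-TZVP//B3LYP-D3(BJ)/def2-SVP in the gas phase proved 10.5 kcal/mol too high. And the step as a whole? For that you get a -15.6 kcal/mol reaction energy in enthalpy between the minima at the two ends of the path at ωB97X-D/def2-TZVP//B3LYP-D3(BJ)/def2-SVP in the gas phase.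

Turn to the geometry, beginning with the new bond. Where does N2-C6 finish? You find N2-C6 at 1.41 Å at the product end of the path. The optimised structure of the saddle point has N2-C6 at 1.83 Å at the transition state. The forecast of 1.95 Å for N2-C6 proved 0.12 Å too long, which counts as a hit.

What about the bond that breaks? The path opens with O1-C6 at 1.39 Å at the reactant end of the path. The optimised structure then has O1-C6 at 1.71 Å at the transition state. The forecast of 1.80 Å for O1-C6 proved 0.09 Å too long, which counts as a hit.

Next come bond orders and charges: the charges are IAO charges and the bond orders are of Wiberg's kind, in the IAO basis, at B3LYP-D3(BJ)/def2-SVP. Look at the two bonds to C6, where you read a bond order of 0.47 for N2-C6 at the transition state and a bond order of 0.52 for O1-C6. Around C5 the same structure shows a bond order of 1.26 for C5-O1 beside a bond order of 1.57 for C5-N2.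

Read the charges in pairs, each atom from start to saddle point. One pair is a charge of -0.33 e on N2 at the reactant end of the path and a charge of -0.25 e on N2 at the transition state. Another pair is a charge of -0.35 e on O1 at the reactant end of the path and a charge of -0.43 e on O1 at the transition state. A third pair is a charge of 0.53 e on C6 at the reactant end of the path and a charge of 0.49 e on C6 at the transition state.

How far have the bonds come? N2-C6 has made 43% of its change in bond order, and O1-C6 has made 45% of its change in bond order. At the transition state, O1-C6 and N2-C6 are about equally far along. The two forming and breaking bonds have made 44% of their change in bond order on average at the transition state. What, then, is the look of the transition state as a whole? The blind forecast that the transition state would be central holds: the transition state is central.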